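What happens to the atoms in this step, and what does its barrier come to?

Let us begin with the drawing: `Clc1cccc([C@H:9]([CH:4]=[CH2:5])[O:6][C:7]#[N:1])c1>>Clc1cccc(/[CH:9]=[CH:4]/[CH2:5][N:1]=[C:7]=[O:6])c1`. On the left, C9 is a stereocentre. It carries a hydrogen, a phenyl ring with a chlorine atom in the meta position, the vinyl group made of C4 and C5, and O6. Beyond O6 stands C7, the carbon of a cyano group, held by a triple bond to N1. C4 bears one hydrogen, C5 is the methylene end of the vinyl group, and N1 is the bare end of the cyano group. As drawn, from left to right, this step is a [3,3]-sigmatropic rearrangement of an allylic cyanate or thiocyanate to an isocyanate or isothiocyanate.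

Read the left side as a chain of six atoms: N1, C7, O6, C9, C4, C5. Its two ends are the atoms that join. N1-C5 forms, and this is the one bond made. In the middle of the chain O6-C9 breaks, and this is the one bond lost. The other four bonds of the chain stay in place and change their order. C7-O6 rises to a double bond. N1-C7 drops from a triple to a double bond. C9-C4 rises to a double bond. C4-C5 drops to a single bond. At the saddle point the six reacting atoms form a ring. The product is `[O:6]=[C:7]=[N:1][CH2:5]/[CH:4]=[CH:9]/c1cccc(Cl)c1`: new in it are an isocyanate group, held through N1 on the methylene carbon C5, and a double bond between C9 and C4, drawn trans. The stereocentre at C9 is gone.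

Barriers from the reactant at its lowest located minimum, in electronic energy, in the gas phase, on geometries optimised at B3LYP-D3(BJ)/def2-SVP. 11.0 kcal/mol at B3LYP/def2-SVP, 9.7 kcal/mol at B3LYP-D3(BJ)/def2-SVP: this step's barrier moves by -1.3 kcal/mol between the two. Eight of ten of the 165 steps of its class computed alike show a move between -2.7 kcal/mol and -0.8 kcal/mol, with a median of -1.8 kcal/mol: this step lies inside that span. In eight of ten or more of these steps the class's median, added to the barrier at B3LYP/def2-SVP, gave the barrier at B3LYP-D3(BJ)/def2-SVP to within 1.0 kcal/mol: on a next step of the class computed alike allow for that much. Held against this step: the sum, 9.2 kcal/mol, lies 0.5 kcal/mol from the barrier at B3LYP-D3(BJ)/def2-SVP, 9.7 kcal/mol: inside the allowance.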